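Which bonds change in the step `[cH:8]1[cH:9][n:2][n:6][cH:4][n:10]1.CN(C)C(=O)[CH:11]=[CH2:1]>>CN(C)C(=O)[C@H:11]1[C@@H:4]2[N:6]=[N:2][C@@H:9]([CH:8]=[N:10]2)[CH2:1]1`, and how high is its barrier?

Two new bonds have to be made, C9-C1 and C4-C11, and no bond has to be broken outright. The partners are the triazine `[cH:8]1[cH:9][n:2][n:6][cH:4][n:10]1` and the acrylamide `[CH2:1]=[CH:11]C(=O)N(C)C`. The six-membered ring of the triazine runs C8, C9, N2, N6, C4, N10 and back to C8, with a hydrogen on each of the three ring carbons. C4 and C9 are separated by two atoms on either way round the ring: N2 and N6 on one side, C8 and N10 on the other. In the acrylamide, C1 is the methylene end of the alkene and C11 carries one hydrogen and the dimethylamide group.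

The alkene therefore adds across the ring, with C1 joining C9 and C11 joining C4, and this places the dimethylamide group on the carbon bonded to C4. The bond C1-C11 drops to a single bond. Inside the ring, the bonds C9-N2, N6-C4, C8-C9 and C4-N10 each drop to a single bond, N2-N6 rises to a double bond and C8-N10 rises to a double bond. C8 takes up no new bond and keeps its hydrogen. C4 ends with single bonds to C11, N6, N10 and hydrogen, and C9 ends with single bonds to C1, N2, C8 and hydrogen.

The product `CN(C)C(=O)[C@@H:11]1[CH2:1][C@@H:9]2[CH:8]=[N:10][C@H:4]1[N:6]=[N:2]2` is a bridged bicycle with C4 and C9 as its bridgeheads. Three bridges of two atoms each link them: N2 and N6, C8 and N10, C1 and C11. Any two of these bridges close a six-membered ring, and all three ring nitrogen atoms of the triazine stay in the product.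

Each number in a solvent rests on single points at the gas-phase geometries, in electronic energy at B3LYP-D3(BJ)/def2-SVP, and is set against the gas phase; the barrier is counted from the complex of the two partners; up to 0.5 kcal/mol counts as about the same. For this step the calculation gives a barrier of 22.0 kcal/mol in the gas phase. Acetonitrile lowers the barrier by 1.5 kcal/mol in the conductor-like model and lowers it by 0.9 kcal/mol in SMD. Toluene lowers the barrier by 0.7 kcal/mol in the conductor-like model and raises it by 0.2 kcal/mol in SMD: the second counts as about the same as in the gas phase. In the conductor-like model the barrier comes out 0.8 kcal/mol lower in acetonitrile than in toluene. Charges are IAO charges. The labelled atoms are, as drawn, the ring atoms C4, C8, C9, N2, N6 and N10 of the triazine and the alkene carbons C1 and C11; at them C9-C1 and C4-C11 form, C1-C11, C9-N2, N6-C4, C8-C9 and C4-N10 drop to single bonds, and N2-N6 and C8-N10 rise to double bonds. At the transition state the labelled atoms bear about as much charge, signs aside, as at the reactant end of the path. Take 100 steps computed alike whose labelled atoms bear about as much charge, signs aside, at the transition state: acetonitrile in the conductor-like model lowers the barrier in 51 of them, leaves it about the same in 33 and raises it in 16; this step is among the 51 with the lower barrier; in SMD acetonitrile lowers this step's barrier.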